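`[CH2:1]=[NH+:9][CH2-:3].CC(=O)N(C)C[C:7]#[CH:2]`

Five atoms make up the ring in which the bonds change, C1, N9 and C3 from one molecule and C2 and C7 from the other: `[CH2:1]=[NH+:9][CH2-:3].CC(=O)N(C)C[C:7]#[CH:2]>>CC(=O)N(C)C[C:7]1=[CH:2][CH2:1][NH:9][CH2:3]1`. The three-atom chain has nitrogen in the middle and is neutral overall. N9 bears one hydrogen and a positive charge, and it is double-bonded to the methylene end C1. A single bond joins N9 to C3, a methylene end drawn with a negative charge. The other molecule is an amide with a carbon-carbon triple bond at the end of its side chain. C2 is the outer end of that triple bond and bears one hydrogen. C7 bears a methylene group, which links it to the amide nitrogen, and that nitrogen also bears a methyl group and an acetyl group. The two molecules join at both ends of the chain: C1-C2 forms at one end and C3-C7 forms at the other. C1-N9 drops to a single bond, and C2-C7 drops to a double bond. The product has a new ring of five atoms and no formal charges, with N9 a neutral nitrogen that keeps its hydrogen.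

The numbers of 39 reactions of our own computing, each, as drawn, a 1,3-dipolar cycloaddition of an azomethine ylide to an alkyne, stand together on a card (a summary in numbers, counted over reactions of one class) of this reaction's class; these reactions all pair an azomethine ylide with a terminal alkyne; where a reaction has more than one path, the card counts the one that bonds the substituted carbon of the alkyne to an unsubstituted carbon end of the dipole; their size: 7 to 11 non-hydrogen atoms in all. The level is ωB97M-V/def2-TZVP//B3LYP-D3(BJ)/def2-SVP in the gas phase, the energies are electronic, and a barrier counts from the separated molecules. On the card the middle eight tenths of the barriers run from -2.4 kcal/mol to 1.9 kcal/mol, around a median of -0.1 kcal/mol. The card's test on itself: each member is left out in turn and given the median of the others; the mean absolute error is 1.7 kcal/mol, and 69% of the estimates lie within two kcal/mol. This reaction's own estimate, made without it, is -0.1 kcal/mol. Computed, this reaction's barrier comes to -1.2 kcal/mol. The minus sign means that the saddle point lies below the separated molecules, which first bind to a complex. This barrier lies inside the span in which eight of ten of the card's barriers lie. By 1.1 kcal/mol the estimate is too high: a miss smaller than the card's mean error, 1.7 kcal/mol. The two forming bonds go by length on the card: the shorter of each reaction with the shorter ones, the longer with the longer; at the saddle point, the shorter forming bond (C3-C7 here) measures 2.39 Å to 2.53 Å in eight of ten of the card's reactions, 2.51 Å by the card's estimate and 2.51 Å in the calculation; the longer forming bond (C1-C2 here) measures 2.51 Å to 2.66 Å in eight of ten of the card's reactions, 2.55 Å by the card's estimate and 2.56 Å in the calculation.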